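Take the reaction as drawn, `C[CH:3]=O.C[CH2:7]C>>C[C:3](=O)[CH:7](C)C.[H][H]`. Four bonds change: C7-C3 forms and H7-H3 forms, while C7-H7 breaks and C3-H3 breaks. In plain bench terms, the aldehyde carbon C3 gives up its hydrogen H3, the central carbon C7 of propane gives up its hydrogen H7, the two carbons join to make the ketone, and the two hydrogens leave as a hydrogen molecule.

The saddle point and the minima on both sides were optimised at B3LYP-D3(BJ)/def2-SVP. At the saddle point the reacting atoms form a ring of four atoms: C7, C3, H3 and H7. Every other level here is a single point on those geometries. Anyone who picks a barrier out of a paper is picking it at some level, and that raises practical questions. How high is this barrier? How far does the number differ from level to level, and in which direction for each one? What does the reaction energy come to at each level? For what comes next, barriers are counted from the separated molecules; unless something else is named they are given in electronic energy, in the gas phase, at B3LYP-D3(BJ)/def2-SVP.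

Start with B3LYP/def2-SVP, which has the basis set of the optimisation. In electronic energy in the gas phase, the change from B3LYP-D3(BJ)/def2-SVP to B3LYP/def2-SVP//B3LYP-D3(BJ)/def2-SVP raises the barrier, counted from the separated molecules, by 5.9 kcal/mol. Then come the two levels with the other basis set, M06-2X/def2-TZVP and ωB97M-V/def2-TZVP. For the first of these, in electronic energy in the gas phase, the change from B3LYP-D3(BJ)/def2-SVP to M06-2X/def2-TZVP//B3LYP-D3(BJ)/def2-SVP raises the barrier, counted from the separated molecules, by 3.7 kcal/mol. For the second, in electronic energy in the gas phase, the change from B3LYP-D3(BJ)/def2-SVP to ωB97M-V/def2-TZVP//B3LYP-D3(BJ)/def2-SVP raises the barrier, counted from the separated molecules, by 4.3 kcal/mol.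

Now the barriers themselves, in the same order. The optimisation level gives a barrier of 79.9 kcal/mol in electronic energy above the separated molecules at B3LYP-D3(BJ)/def2-SVP in the gas phase. The next single point gives a barrier of 85.9 kcal/mol in electronic energy above the separated molecules at B3LYP/def2-SVP//B3LYP-D3(BJ)/def2-SVP in the gas phase. After it stands a barrier of 83.7 kcal/mol in electronic energy above the separated molecules at M06-2X/def2-TZVP//B3LYP-D3(BJ)/def2-SVP in the gas phase. The remaining level gives a barrier of 84.2 kcal/mol in electronic energy above the separated molecules at ωB97M-V/def2-TZVP//B3LYP-D3(BJ)/def2-SVP in the gas phase.

The two sides of the equation get the same treatment, with the aldehyde and propane on one side and the ketone and the hydrogen molecule on the other. The optimisation level gives a reaction energy in electronic energy between the separate, relaxed molecules of the two sides at B3LYP-D3(BJ)/def2-SVP in the gas phase that comes to 7.4 kcal/mol. The next single point gives a reaction energy in electronic energy between the separate, relaxed molecules of the two sides at B3LYP/def2-SVP//B3LYP-D3(BJ)/def2-SVP in the gas phase that comes to 11.3 kcal/mol. After it stands a reaction energy in electronic energy between the separate, relaxed molecules of the two sides at M06-2X/def2-TZVP//B3LYP-D3(BJ)/def2-SVP in the gas phase that comes to 6.5 kcal/mol. The remaining level gives a reaction energy in electronic energy between the separate, relaxed molecules of the two sides at ωB97M-V/def2-TZVP//B3LYP-D3(BJ)/def2-SVP in the gas phase that comes to 7.1 kcal/mol.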